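`C#[C:8][O:6][N:9]=[CH2:1]`

The bonds at issue are N9-C8, to be made, and O6-C8, to be broken, in `C#[C:8][O:6][N:9]=[CH2:1]>>C#[C:8][N+:9]([O-:6])=[CH2:1]`. The bonds that change in this step: a carbon-nitrogen bond forms and a carbon-oxygen bond breaks; the members of its class, steps that start from one molecule, drawn from two public data sets and recomputed here, share this pattern. The class takes in which changing bonds share an atom and leaves out all else in a structure; in size the members go up to 10 non-hydrogen atoms. The reactant is an open chain of five heavy atoms. Its terminal alkyne carbon bears one hydrogen and is triple-bonded to C8. C8 has one other neighbour, O6, and O6 is bonded to N9, with the oxygen standing between the alkyne and the nitrogen. N9 carries a double bond to C1, a methylene end with two hydrogens, and has no other substituent. No atom of the reactant has a formal charge, and the drawing holds no ring. At the saddle point, C8, O6 and N9 make up a three-membered ring of reacting atoms, and C1 lies outside it. The product is an isomer of the reactant, a nitrone whose new bond is N9-C8: N9 now bears C8, O6 and C1 and carries a formal positive charge, and O6, bonded to N9 alone, carries a formal negative charge. Geometries from B3LYP-D3(BJ)/def2-SVP; on them electronic energies in the gas phase, barriers from the minimum at the reactant end of the path. This step's barrier reads 60.8 kcal/mol at B3LYP/def2-SVP and 60.6 kcal/mol at B3LYP-D3(BJ)/def2-SVP, a move by -0.2 kcal/mol. For that change the class's median is -0.8 kcal/mol over 120 steps computed alike; eight of ten lie between -1.8 kcal/mol and -0.2 kcal/mol; this step lies at the upper edge of that span. The class's median move, -0.8 kcal/mol, is smaller than the allowance, so it is the allowance that counts; what carries over to a next step computed alike is the barrier at B3LYP/def2-SVP plus the class's median, with an allowance of 1.0 kcal/mol, as an estimate of the barrier at B3LYP-D3(BJ)/def2-SVP: of the steps counted, eight of ten or more bear that out. This step's own barriers, 60.8 kcal/mol at B3LYP/def2-SVP and 60.6 kcal/mol at B3LYP-D3(BJ)/def2-SVP, differ by 0.2 kcal/mol; the sum with the median, 60.0 kcal/mol, is 0.6 kcal/mol off, within the allowance; for this one step adding the median widens the miss. This step is itself among the 120 steps counted.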